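`CC(=O)OC[C:8](=O)[O:4]/[CH:1]=[N:9]/C>>CC(=O)OC[C:8](=O)[N:9](C)[CH:1]=[O:4]`

`C/[N:9]=[CH:1]/[O:4][CH:8]=O>>C[N:9]([CH:1]=[O:4])[CH:8]=O`

The two reactions drawn here belong to one class: read from left to right, each is a Mumm rearrangement.

One change separates the two reactants: C8 carries an acetoxymethyl group in the acetoxymethyl member and a hydrogen atom in the hydrogen member. The rest of the chain is the same in both. A methyl group sits on N9, N9 is double-bonded to C1, and C1 carries one hydrogen and is joined through O4 to the carbonyl carbon C8. Each reactant is therefore an imidate with an acyl group on O4: an acetoxyacetyl group in the acetoxymethyl member, a formyl group in the hydrogen member. In the acetoxymethyl member, a methylene carbon ties C8 to the oxygen of an acetate ester. The varied group stands directly on C8, a reacting atom that takes part in both the bond that forms and the bond that breaks. In both reactions N9-C8 forms and O4-C8 breaks, while C1-O4 rises to a double bond and C1-N9 drops to a single bond. Both products are imides, with N9 bearing the methyl group, the formyl unit of C1 and O4, and the acyl unit of C8. The hydrogen member ends with two formyl groups on N9; the acetoxymethyl member ends with one formyl group and one acetoxyacetyl group there.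

The geometries come from B3LYP-D3(BJ)/def2-SVP for both kinds of energy, the harmonic frequencies from the same level; gaps of 1.0 kcal/mol or less are left uncalled; the zero of both barriers is the reactant at its lowest located minimum; all barriers here come from one level, B3LYP-D3(BJ)/def2-SVP, in the gas phase; for the free energies every molecule counts as an ideal gas at 1 atm and 298.15 K.

In electronic energy one finds a barrier of 22.1 kcal/mol for the acetoxymethyl member and of 22.8 kcal/mol for the hydrogen member; at 0.7 kcal/mol apart the two are too close to call.

The acetoxymethyl member comes to a barrier of 21.6 kcal/mol in free energy, the hydrogen member to one of 22.7 kcal/mol: the acetoxymethyl member has the lower barrier, by 1.1 kcal/mol.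

Going from electronic energy to free energy, the barrier of the acetoxymethyl member moves by -0.5 kcal/mol, that of the hydrogen member by -0.1 kcal/mol; taken as the hydrogen member's barrier less the acetoxymethyl member's, the gap is +0.7 kcal/mol in electronic energy and +1.1 kcal/mol in free energy, a move of 0.4 kcal/mol.

With 136 pairs of 109 reactions of this class counted, the median size of a barrier's move is 0.2 kcal/mol, that of a gap's move 0.3 kcal/mol; 0.6 kcal/mol or less is the move of eight gaps in ten; the order that is called in electronic energy, in 70 pairs, stands in free energy in 66, is turned round in none and is too close to call in 4; the count takes in this pair too.

Turning to a further pair of the class, the gap in electronic energy carries over to free energy as it is, within 0.6 kcal/mol in eight cases of ten; the barriers themselves move no further in this class: 0.2 kcal/mol in the median against 0.3 kcal/mol; none of these numbers says how accurate the harmonic treatment is.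

With 0.4 kcal/mol, the move of this pair's gap lies within the allowance of 0.6 kcal/mol; in electronic energy the two are too close to call; in free energy the acetoxymethyl member has the lower barrier.

How often such an estimate holds was counted on some computed cases of the class; for further cases it may hold less often.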